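The bonds that have to be made and broken carry their atom labels in the reaction as drawn: `COC(=O)[C:5]1=[C:8](F)[O:1][C:6](=[O:3])[C:9]1=[O:7]>>COC(=O)[C:5]([C:8](F)=[O:1])=[C:9]=[O:7].[C-:6]#[O+:3]`. The step drawn here, read from left to right, is a loss of carbon monoxide from a furan-2,3-dione to an alpha-oxoketene.

The starting molecule is a five-membered ring of C5, C8, O1, C6 and C9, with O1 as its one ring oxygen. C5 carries the methyl ester group and is joined by a double bond to C8. C8 carries the fluorine and is bonded to O1. C6 and C9 are two carbonyl carbons bonded to each other in the ring, C6 with its oxygen O3 and C9 with its oxygen O7.

Two bonds break, O1-C6 and C6-C9. Both are bonds of C6, so C6 and O3 leave the ring as one unit. No bond forms between atoms that were apart in the reactant; every other change is one of order between atoms already bonded. C6-O3 rises to a triple bond, and the freed carbon monoxide is drawn with a negative charge on C6 and a positive charge on O3. O1-C8 rises to a double bond, C5-C8 drops to a single bond, and C9-C5 rises to a double bond.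

The organic product is open-chain. C9 now bears double bonds to both C5 and O7, the new ketene unit, and C8 is now an acyl fluoride carbon. The methyl ester group on C5 and the fluorine on C8 are drawn unchanged on both sides of the arrow.

Geometries from B3LYP-D3(BJ)/def2-SVP; on them electronic energies in the gas phase, barriers from the reactant at its lowest located minimum. This step's barrier reads 16.0 kcal/mol at B3LYP/def2-SVP and 15.8 kcal/mol at B3LYP-D3(BJ)/def2-SVP, a move by -0.2 kcal/mol. Of its class 219 steps are computed alike: for them that move has a median of -0.5 kcal/mol, and eight of ten lie between -1.0 kcal/mol and -0.2 kcal/mol: this step lies at the upper edge of that span. A small median move, -0.5 kcal/mol: on a next step of this class computed alike allow for 0.5 kcal/mol around the barrier at B3LYP/def2-SVP with the median added: so near the sum came to the barrier at B3LYP-D3(BJ)/def2-SVP in eight of ten or more of these steps. This step's own sum, 15.5 kcal/mol, misses its barrier at B3LYP-D3(BJ)/def2-SVP by 0.3 kcal/mol: within the allowance.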